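A forecaster was shown the structures, the bonds that change, the level, the medium and the question, and it was shown no number of the calculation. The reaction as drawn is `[NH3:6].BrC=[C:8]=[O:1]>>Br/C=[C:8](\[NH3+:6])[O-:1]`. The step drawn here, read from left to right, is a binding step of an addition of a nitrogen nucleophile to a heterocumulene (the nitrogen binds to the middle carbon and the zwitterion forms). Partner A is `[NH3:6]`, which bears N6, and partner B is `[O:1]=[C:8]=CBr`, which bears O1 and C8. On the left, N6 bears three hydrogens and no formal charge, and C8 stands between O1 and the carbon that bears the bromine, with a double bond to each. On the right, all three hydrogens remain on N6, which now carries a formal positive charge, while O1 carries a formal negative one. The bond N6-C8 forms, and C8-O1 drops to a single bond.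

The forecaster pictured the lone pair of N6 attacking C8 and pushing the electrons of the carbon-oxygen double bond onto O1. It reasoned that C8 would be strongly electrophilic because of the accumulated double bonds and the oxygen. The bromine on the terminal carbon was thought to withdraw charge inductively and to stabilize the developing enolate. The forecaster argued that the charge separation would have to be built up entirely along the path with no second molecule of partner A to relay a proton, and that this would cost energy. The forecaster expected a real barrier above the complex of the two partners for that reason. The forecaster judged that a product lying not strongly below the complex would pull the transition state toward the product, and that the high reactivity of partner B would hold it back. The forecaster concluded that the transition state would be central. The forecaster expected an N6-C8 distance to suit that central position, with C8 already pyramidal, but it mistook the shape that C8 is heading for: in the drawn step this carbon goes from linear to trigonal planar.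

Now to the calculation, and first to the height of the climb. What follows is electronic energy at ωB97M-V/def2-TZVP on geometries from B3LYP-D3(BJ)/ma-def2-SVP (with p functions on hydrogen) in a conductor-like polarizable continuum model of tetrahydrofuran wherever nothing else is named, with each barrier counted from the complex of the two partners; the geometries were optimised in that medium too. Keeping the structures of the saddle point and of the minima on both sides as B3LYP-D3(BJ)/ma-def2-SVP (with p functions on hydrogen) gave them, the barrier in electronic energy above the complex of the two partners in a conductor-like polarizable continuum model of tetrahydrofuran is 1.0 kcal/mol at B3LYP-D3(BJ)/ma-def2-SVP (with p functions on hydrogen), 1.3 kcal/mol at B3LYP-D3(BJ)/def2-TZVP, 0.6 kcal/mol at M06-2X/def2-TZVP, 1.1 kcal/mol at PBE0-D3(BJ)/def2-TZVP and 0.9 kcal/mol at ωB97M-V/def2-TZVP. The blind forecast of 9.0 kcal/mol for the barrier in electronic energy above the complex of the two partners at ωB97M-V/def2-TZVP//B3LYP-D3(BJ)/ma-def2-SVP (with p functions on hydrogen) in a conductor-like polarizable continuum model of tetrahydrofuran lies 8.1 kcal/mol over the calculated value. For the step as a whole the calculation gives a reaction energy of -9.3 kcal/mol in electronic energy between the minima at the two ends of the path at ωB97M-V/def2-TZVP//B3LYP-D3(BJ)/ma-def2-SVP (with p functions on hydrogen) in a conductor-like polarizable continuum model of tetrahydrofuran.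

What does reaching the saddle point ask of each partner? The electronic distortion energy of partner A at B3LYP-D3(BJ)/ma-def2-SVP (with p functions on hydrogen) in a conductor-like polarizable continuum model of tetrahydrofuran, 0.0 kcal/mol, is smaller than that of partner B, 1.5 kcal/mol. Beside these two costs stands an electronic interaction energy of -1.9 kcal/mol between the two distorted partners at the transition state at B3LYP-D3(BJ)/ma-def2-SVP (with p functions on hydrogen) in a conductor-like polarizable continuum model of tetrahydrofuran.

Where does the forming bond stand? The optimised structures have an N6-C8 distance of 1.55 Å at the product end of the path and an N6-C8 distance of 2.87 Å at the transition state. The forecast of 1.85 Å for N6-C8 is 1.02 Å shorter than the calculated value.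

The next question concerns the electrons. The charges are IAO charges and the bond orders are of Wiberg's kind, in the IAO basis, at B3LYP-D3(BJ)/ma-def2-SVP (with p functions on hydrogen). On the nitrogen, the path has -0.78 e on N6 at the reactant end of the path and -0.75 e on N6 at the transition state. On the central carbon, it has 0.45 e on C8 at the reactant end of the path and 0.45 e on C8 at the transition state. Between the partners, partner A has given up 0.03 e of charge at the transition state, and partner B has taken up 0.03 e of charge at the transition state.

How far have the bonds come at the saddle point? The optimised structure carries an N6-C8 bond order of 0.04 at the transition state beside a C8-O1 bond order of 2.02. Measured along the whole step, N6-C8 has made 5% of its change in bond order. The blind forecast that the transition state would be central does not hold: the transition state is early.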